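`CC(=O)[C@@:1]1([S@@:4](C)=[O:9])CCCC[CH2:3]1`

The ring carbon C1 of the reactant `CC(=O)[C@@:1]1([S@@:4](C)=[O:9])CCCC[CH2:3]1` carries an acetyl group, a methylsulfinyl group attached through the sulfur S4, and two ring neighbours, one of which is C3. The sulfur S4 bears a methyl group and the oxygen O9, which is drawn doubly bonded to it, and its configuration is specified in the drawing. C3 is a ring methylene, and one of its two hydrogens is called H3 here. The six-membered carbocycle holds no double bond, and the carbonyl group stands outside it, in the acetyl group on C1. The reaction as drawn is `CC(=O)[C@@:1]1([S@@:4](C)=[O:9])CCCC[CH2:3]1>>CC(=O)[C:1]1=[CH:3]CCCC1.C[S:4][OH:9]`. The step drawn here, read from left to right, is a sulfoxide syn elimination.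

One molecule enters and two leave. The reacting atoms are C1 and C3, which are neighbours in the ring, together with S4, O9 and H3. The C3-H3 bond breaks, and H3 passes to the sulfinyl oxygen, where the H3-O9 bond forms. The C1-S4 bond breaks, which detaches the sulfur group from the ring. The C3-C1 bond rises to a double bond, and the S4-O9 bond drops to a single bond. These five changes belong to the same step, and one saddle point, with the acetyl carbonyl group s-trans to the forming C3-C1 double bond, lies between the reactant and the products. The acetyl group, the methyl group on S4 and the four other ring carbons take no part in the bond changes as drawn.

The ring product `CC(=O)[C:1]1=[CH:3]CCCC1` is a cyclohexene with the new double bond in the ring: C1 now bears the acetyl group and no sulfur, and C3 bears a single hydrogen. The second product, `C[S:4][OH:9]`, is methanesulfenic acid, in which S4 holds the methyl group and O9, and O9 now bears the former H3.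

Both barriers count from the reactant at its lowest located minimum, at B3LYP-D3(BJ)/def2-SVP, with geometries and harmonic frequencies of that level, as an ideal gas at 298.15 K and 1 atm; in this class one molecule passes through the saddle point. Added here are the changes in zero-point energy and thermal enthalpy and the entropy term, which is minus the temperature times the change in entropy. The barrier goes from 24.1 kcal/mol in electronic energy to 19.7 kcal/mol in free energy: by -4.4 kcal/mol. One molecule keeps its translation and nearly all its rotation: the entropy term alone comes to -0.7 kcal/mol. 66 reactions of the class are counted: their median correction is -4.0 kcal/mol, and four of five run from -4.8 kcal/mol to -3.1 kcal/mol; here it lies inside that range. Taking 4.0 kcal/mol off the electronic barrier of each of these reactions gave the one in free energy to within 0.9 kcal/mol in at least four cases in five: the margin to keep. Here: 24.1 kcal/mol less 4.0 kcal/mol leaves 20.1 kcal/mol, against 19.7 kcal/mol computed: 0.4 kcal/mol apart, inside the margin. With the geometries unchanged, a better level, ωB97M-V/def2-TZVP, gives this step an electronic barrier of 37.6 kcal/mol.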